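`C[C:5](=[C:3]=O)/[N:6]=[N:1]/[C-:4]=[NH2+]`

The bonds change within a ring of five atoms at the saddle point: C3, C5, N6, N1 and C4. The open chain `C[C:5](=[C:3]=O)/[N:6]=[N:1]/[C-:4]=[NH2+]` already holds four of the five links. C5 carries a methyl group and is joined to C3, the carbon that also bears the oxygen. C5 is joined to N6, N6 to N1, and N1 to C4, the carbon drawn with a negative formal charge beside a positively charged nitrogen.

Which link is missing? C3 and C4 are the two ends of the chain, and C3-C4 forms. The result is the cyclic `C[C:5]1=[N:6][N:1]=[C:4](N)[C:3]1=O`, with an amino group on C4 and a carbonyl group at C3.

What happens to the bonds in between, as drawn? C3-C5 drops to a single bond, C5-N6 rises to a double bond, N1-N6 drops to a single bond, and N1-C4 rises to a double bond, while the bond from C4 to the nitrogen outside the ring drops to a single bond.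

At what level were the structures found? The saddle point and the minima on both sides were optimised at B3LYP-D3(BJ)/def2-SVP. Each further level is a single point on those structures. On the convention, what follows is electronic energy at B3LYP-D3(BJ)/def2-SVP in the gas phase wherever nothing else is named, with each barrier counted from the minimum at the reactant end of the path.

How high is the climb to ring closure, and how does the number move from one level to another? For the barriers, keeping the structures of the saddle point and of the minima on both sides as B3LYP-D3(BJ)/def2-SVP gave them, the barrier in electronic energy above the minimum at the reactant end of the path in the gas phase is 2.0 kcal/mol at B3LYP-D3(BJ)/def2-SVP, 3.2 kcal/mol at B3LYP/def2-SVP and 1.5 kcal/mol at M06-2X/def2-TZVP.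

What does ring closure give back? At the level of the geometries the calculation gives a reaction energy in electronic energy between the minima at the two ends of the path at B3LYP-D3(BJ)/def2-SVP in the gas phase that comes to -47.9 kcal/mol. With the dispersion term left out it gives a reaction energy in electronic energy between the minima at the two ends of the path at B3LYP/def2-SVP//B3LYP-D3(BJ)/def2-SVP in the gas phase that comes to -46.3 kcal/mol. The third level gives a reaction energy in electronic energy between the minima at the two ends of the path at M06-2X/def2-TZVP//B3LYP-D3(BJ)/def2-SVP in the gas phase that comes to -53.5 kcal/mol.

What does the dispersion term do to the barrier? The calculation finds that at B3LYP-D3(BJ)/def2-SVP, in electronic energy, the D3(BJ) dispersion term lowers the barrier, counted from the minimum at the reactant end of the path, by 1.2 kcal/mol.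

And the change to the third level? Here going from B3LYP-D3(BJ)/def2-SVP to M06-2X/def2-TZVP//B3LYP-D3(BJ)/def2-SVP, in electronic energy in the gas phase, moves the barrier, counted from the minimum at the reactant end of the path, by 0.5 kcal/mol, which counts as about the same.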